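On seeing the two structures, the forecaster pictured a cyclic shift of three electron pairs in which nothing charged would be needed. What can be read off the drawing is this. Partner A is `C/[CH:7]=[C:1](/C)[NH2:4]`, which bears C1, N4, H4 and C7, and partner B is `C/[N:8]=[N:2]/N`, which bears N2 and N8. In the product C7 is joined to N8, and H4 has left N4 and sits on N2. N8-C7 forms, N2-H4 forms, and N4-H4 breaks. C1-C7 drops to a single bond, C1-N4 rises to a double bond, and N2-N8 drops to a single bond. The reacting atoms H4, N4, C1, C7, N8 and N2 make up a ring of six atoms at the transition state.

The forecaster reasoned that the lone pair on N4 would push density toward C7 and make that carbon a strong nucleophile. It thought that the methyl groups on C1 and C7 would add slightly to this donation. The nitrogen-nitrogen double bond was expected to be only a moderate acceptor, since in the forecaster's view the amino group on N2 would donate into it and the methyl group on N8 would lend no activation. The forecaster concluded that the making of the carbon-nitrogen bond should be the driving event, with that bond only partly made at the saddle point. It expected H4 to lie between the two nitrogen atoms, closer to N4 than to N2. For the barrier, the forecaster argued that the unactivated acceptor should keep it from being very low, while the nucleophilic carbon should keep it from being high. The forecaster assumed that the step would release energy, and it inferred that the transition state should be central.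

The geometry of the saddle point comes before any energy. The optimised structure has N8-C7 measuring 1.70 Å at the transition state, to be set beside N8-C7 measuring 1.47 Å at the product end of the path. For this carbon-nitrogen contact, the blind forecast of 2.05 Å for N8-C7 at the transition state came out 0.35 Å too long. The hydrogen in transit is located with N2-H4 measuring 1.49 Å and N4-H4 measuring 1.14 Å. The forecast of 1.35 Å for N2-H4 came out 0.14 Å too short, which counts as a hit. The motion across the saddle point is characterised by a single imaginary frequency of 549i cm-1, and within that mode N2-H4 makes up 65% of the stretching of the three forming and breaking bonds in the imaginary mode.

How far each bond has come is a separate matter from its length, and it requires a definition: by bond order is meant the Wiberg bond order in the IAO basis, by charge the IAO charge, at B3LYP-D3(BJ)/def2-SVP. In these terms N8-C7 stands at 70% of its change in bond order at the transition state, whereas N2-H4 stands at 34% of its change in bond order and N4-H4 stands at 32% of its change in bond order. The calculation also assigns a synchronicity of 0.73 at the transition state. As to the sequence, along the path N8-C7 changes before N2-H4, and along the path N2-H4 and N4-H4 change together. Charge moves between the two molecules as well: partner A has given up 0.24 e of charge at the transition state. The frontier orbitals of the separate molecules can be cited alongside this, for the gap from the HOMO of partner B to the LUMO of partner A at B3LYP-D3(BJ)/def2-SVP, 7.5 eV, is larger than the gap from the HOMO of partner A to the LUMO of partner B at B3LYP-D3(BJ)/def2-SVP, 5.0 eV. Over the whole set of made and broken bonds, on average the three forming and breaking bonds stand at 45% of their change in bond order at the transition state. On the position of the saddle point along the path, the blind forecast that the transition state would be central holds: the transition state is central.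

The energies remain, and their convention has to be fixed once: energies are given in electronic energy at ωB97M-V/def2-TZVP//B3LYP-D3(BJ)/def2-SVP in the gas phase, unless something else is named, and a barrier is counted from the complex of the two partners. Between the two end points the computed profile shows a 4.9 kcal/mol reaction energy in electronic energy between the minima at the two ends of the path at ωB97M-V/def2-TZVP//B3LYP-D3(BJ)/def2-SVP in the gas phase. The climb to the six-membered saddle point amounts to a 43.0 kcal/mol barrier in electronic energy above the complex of the two partners at ωB97M-V/def2-TZVP//B3LYP-D3(BJ)/def2-SVP in the gas phase. Regarding this height, the blind forecast of 20.0 kcal/mol for the barrier in electronic energy above the complex of the two partners at ωB97M-V/def2-TZVP//B3LYP-D3(BJ)/def2-SVP in the gas phase came out 23.0 kcal/mol too low.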